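The bonds to be made and broken stand in the drawn reaction `CC(C)([N+](=O)[O-])[C:2]#[CH:6].C1CO[BH:7]O1>>CC(C)([N+](=O)[O-])[C:2](=[CH2:6])[B:7]1OCCO1`: C2-B7 and C6-H7 form, and B7-H7 breaks. As drawn, from left to right, this step is a hydroboration of an alkyne by a free monomeric borane, boron and hydrogen adding to one side over four centres. C2 is the alkyne carbon joined to the carbon that bears the nitro group and two methyl groups, and C6 is the terminal alkyne carbon. C2-C6 is drawn triple in `[CH:6]#[C:2]C(C)(C)[N+](=O)[O-]` and double in `[CH2:6]=[C:2]([B:7]1OCCO1)C(C)(C)[N+](=O)[O-]`. B7 belongs to a ring of five atoms in `B1OCCO1`, with two oxygens and two carbons, and the product carries that ring on C2. The saddle point and the minima on both sides were optimised at B3LYP-D3(BJ)/def2-SVP in the gas phase, and each other level named here is a single point on those structures. How high is the barrier of this step at the level of the optimisation? What does each other level give for the barrier and for the reaction energy? By how much does each of those barriers differ from the first one? For all that comes, energies are given in electronic energy at B3LYP-D3(BJ)/def2-SVP in the gas phase and a barrier is counted from the separated molecules, unless something else is named.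

The step has a 28.5 kcal/mol barrier at B3LYP-D3(BJ)/def2-SVP in the gas phase, in electronic energy, above the separated molecules. A first single point on these structures yields a 37.6 kcal/mol barrier at B3LYP/6-31G(d)//B3LYP-D3(BJ)/def2-SVP in the gas phase, in electronic energy, above the separated molecules. The next one gives the step a 34.1 kcal/mol barrier at B3LYP-D3(BJ)/def2-TZVP//B3LYP-D3(BJ)/def2-SVP in the gas phase, in electronic energy, above the separated molecules. Three levels with other names remain. The first of them assigns a 22.7 kcal/mol barrier at PBE0-D3(BJ)/def2-SVP//B3LYP-D3(BJ)/def2-SVP in the gas phase, in electronic energy, above the separated molecules. The second assigns a 31.9 kcal/mol barrier at M06-2X/def2-TZVP//B3LYP-D3(BJ)/def2-SVP in the gas phase, in electronic energy, above the separated molecules. The third yields a 31.7 kcal/mol barrier at ωB97X-D/def2-TZVP//B3LYP-D3(BJ)/def2-SVP in the gas phase, in electronic energy, above the separated molecules.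

Now the reaction energies, taken in the same order of levels. The two sides of the drawn reaction are separated by a -57.1 kcal/mol reaction energy at B3LYP-D3(BJ)/def2-SVP in the gas phase, in electronic energy, between the separate, relaxed molecules of the two sides. The first single point yields a -49.9 kcal/mol reaction energy at B3LYP/6-31G(d)//B3LYP-D3(BJ)/def2-SVP in the gas phase, in electronic energy, between the separate, relaxed molecules of the two sides. The next one gives a -51.0 kcal/mol reaction energy at B3LYP-D3(BJ)/def2-TZVP//B3LYP-D3(BJ)/def2-SVP in the gas phase, in electronic energy, between the separate, relaxed molecules of the two sides. The three levels with other names give, in turn, a -61.7 kcal/mol reaction energy at PBE0-D3(BJ)/def2-SVP//B3LYP-D3(BJ)/def2-SVP in the gas phase, in electronic energy, between the separate, relaxed molecules of the two sides, then a -51.4 kcal/mol reaction energy at M06-2X/def2-TZVP//B3LYP-D3(BJ)/def2-SVP in the gas phase, in electronic energy, between the separate, relaxed molecules of the two sides, and then a -53.2 kcal/mol reaction energy at ωB97X-D/def2-TZVP//B3LYP-D3(BJ)/def2-SVP in the gas phase, in electronic energy, between the separate, relaxed molecules of the two sides.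

Each barrier of a single point can now be set against that of the optimisation's own level, again in the same order. For the first single point, going from B3LYP-D3(BJ)/def2-SVP to B3LYP/6-31G(d)//B3LYP-D3(BJ)/def2-SVP, in electronic energy in the gas phase, raises the barrier, counted from the separated molecules, by 9.1 kcal/mol. For the next one, going from B3LYP-D3(BJ)/def2-SVP to B3LYP-D3(BJ)/def2-TZVP//B3LYP-D3(BJ)/def2-SVP, in electronic energy in the gas phase, raises the barrier, counted from the separated molecules, by 5.6 kcal/mol. Among the levels with other names, going from B3LYP-D3(BJ)/def2-SVP to PBE0-D3(BJ)/def2-SVP//B3LYP-D3(BJ)/def2-SVP, in electronic energy in the gas phase, lowers the barrier, counted from the separated molecules, by 5.8 kcal/mol. Next in line, going from B3LYP-D3(BJ)/def2-SVP to M06-2X/def2-TZVP//B3LYP-D3(BJ)/def2-SVP, in electronic energy in the gas phase, raises the barrier, counted from the separated molecules, by 3.4 kcal/mol. For the last of the levels, going from B3LYP-D3(BJ)/def2-SVP to ωB97X-D/def2-TZVP//B3LYP-D3(BJ)/def2-SVP, in electronic energy in the gas phase, raises the barrier, counted from the separated molecules, by 3.2 kcal/mol.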